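Which bonds have to be made and broken in `O=[C:4]1[C:3](O)=[C:8](O)[CH:9]1O>>O=[C:4]=[C:3](O)/[C:8](O)=[CH:9]/O`, and how high is the barrier of this step?

One bond has to break, C9-C4, and the other three bonds of the ring change their order: C9-C8 rises to a double bond, C8-C3 drops to a single bond, and C3-C4 rises to a double bond. A class means here the same pattern of bonds that form, break or change their order, between the same elements; its members are steps of two public data sets, computed anew.

Let us take the reactant slowly, atom by atom. `O=[C:4]1[C:3](O)=[C:8](O)[CH:9]1O` is a cyclobutenone, a four-membered ring of the carbons C4, C3, C8 and C9, with its carbon-carbon double bond drawn between C3 and C8. C4 carries the carbonyl oxygen and is bonded to C3 and C9. C3 and C8 each carry one hydroxy group. C9 is the one saturated ring carbon: it bears a hydroxy group and a hydrogen, and it is bonded to C8 and C4. The bond that breaks therefore joins the saturated carbon C9 to the carbonyl carbon C4. All four reacting atoms are carbon. Each oxygen stays on its carbon, and so does the hydrogen on C9. Reactant and product are isomers, one molecule on each side of the arrow.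

The product, `O=[C:4]=[C:3](O)/[C:8](O)=[CH:9]/O`, has no ring: it is a ketene on an open chain that runs C4, C3, C8, C9. C4 now bears two double bonds, one to its oxygen and one to C3, and C9 stands at the end of the chain, doubly bonded to C8.

Geometries from B3LYP-D3(BJ)/def2-SVP; on them electronic energies in the gas phase, barriers from the minimum at the reactant end of the path. At M06-2X/def2-TZVP this step's barrier is 28.6 kcal/mol, at ωB97M-V/def2-TZVP 29.3 kcal/mol: a move by +0.7 kcal/mol. Among the 40 steps of its class computed alike the median move is +0.7 kcal/mol; between 0.0 kcal/mol and +1.0 kcal/mol lie eight of ten: this step lies inside that span. In eight of ten or more of these steps the class's median, added to the barrier at M06-2X/def2-TZVP, gave the barrier at ωB97M-V/def2-TZVP to within 0.7 kcal/mol: on a next step of the class computed alike allow for that much. For this step the sum is 29.3 kcal/mol and the barrier at ωB97M-V/def2-TZVP 29.3 kcal/mol: 0.0 kcal/mol apart, within the allowance; with nothing added the two barriers lie 0.7 kcal/mol apart; this step is itself among the 40 steps counted.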